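The forecaster saw the reactant `C[CH2:3][CH:4](O)[C:8](C)(C)[O:2]O` and the product `CCC(C)(C)C(O)OO`, the list of bonds that change, and the name of the method. It saw no energy, no distance and no bond order from the calculation.

What do the drawn structures say by themselves? C4 carries a hydroxyl group and the ethyl group, which is attached through C3. Its neighbour C8 carries two methyl groups and the hydroperoxy group, which is attached through O2. In the product the two groups have changed places. C4-C3 breaks and C8-C3 forms. C8-O2 breaks and C4-O2 forms. The four reacting atoms make up a ring of four at the transition state.

How high should the climb be? The forecaster reasoned that two sigma bonds would have to be loosened at once with no help from any pi system, so the step should be costly. It thought that the hydroxyl group on C4 and the two methyl groups on C8 would steady positive character on these two carbons, and that this should take something off the cost. The forecaster judged the hydroperoxy oxygen to be a poor bridging partner, which should add to the cost again.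

Where on the path should the saddle point lie? The forecaster judged the two sides to be of roughly equal stability, so it expected a transition state in the middle of the path.

How should the migrating ethyl group sit? The forecaster pictured C3 bridging C4 and C8, and it expected the two carbon-carbon distances to be long and equal.

The geometry comes before the energy. The bond that the ethyl group gives up starts with C4-C3 at 1.54 Å at the reactant end of the path, and the optimised saddle point has C4-C3 at 2.06 Å at the transition state. For this distance, the forecast of 2.15 Å for C4-C3 is 0.09 Å longer than the calculated value and counts as a hit.

What about the bond that the ethyl group makes? In the same structure the calculation finds C8-C3 at 2.13 Å, and the path closes with C8-C3 at 1.55 Å at the product end of the path. The blind forecast of 2.15 Å for C8-C3 at the transition state is 0.02 Å longer than the calculated value and counts as a hit.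

The oxygen side of the ring was given no guess of its own. There the saddle point shows C8-O2 at 2.34 Å and C4-O2 at 2.45 Å.

How high is the barrier? A convention is needed for the energies: unless something else is named, an energy here is an electronic energy at B3LYP-D3(BJ)/def2-SVP in the gas phase, and a barrier is counted from the minimum at the reactant end of the path. The climb comes out as a 78.2 kcal/mol barrier in electronic energy above the minimum at the reactant end of the path at B3LYP-D3(BJ)/def2-SVP in the gas phase. On its height, the blind forecast of 58.0 kcal/mol for the barrier in electronic energy above the minimum at the reactant end of the path at B3LYP-D3(BJ)/def2-SVP in the gas phase lies 20.2 kcal/mol under the calculated value. The two ends of the path are separated by a -1.9 kcal/mol reaction energy in electronic energy between the minima at the two ends of the path at B3LYP-D3(BJ)/def2-SVP in the gas phase.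

How far have the four bonds come at the top? A word on the quantities used: bond orders are Wiberg bond orders in the IAO basis and charges are IAO charges. On the oxygen side, C8-O2 stands at 88% of its change in bond order at the transition state, while C4-O2 stands at 5% of its change in bond order. On the carbon side, C4-C3 stands at 61% of its change in bond order, and C8-C3 stands at 37% of its change in bond order. Over the whole ring, on average the four forming and breaking bonds stand at 48% of their change in bond order. As to the place of the saddle point on the path, the blind forecast that the transition state would be central holds: this is a central transition state.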